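`COC(=O)[N-:9][N+:4](C)=[CH2:3].c1csc([C:6]#[CH:5])c1>>COC(=O)[N:9]1[N:4](C)[CH2:3][CH:5]=[C:6]1c1cccs1`

`COC(=O)[N-:9][N+:4](C)=[CH2:3].COC[C:6]#[CH:5]>>COC[C:6]1=[CH:5][CH2:3][N:4](C)[N:9]1C(=O)OC`

Taken from left to right as drawn, each of the two reactions is a 1,3-dipolar cycloaddition of an azomethine imine to an alkyne.

Both reactions start from one and the same azomethine imine, and in both the bond changes fall on the same labelled atoms. On the left-hand side of the 2-thienyl member and of the methoxymethyl member stand two separate molecules. One is the azomethine imine: a methylene carbon, C3, is doubly bonded to N4, which carries a methyl group and a formal positive charge, and N4 is singly bonded to N9, which carries a methoxycarbonyl group and a formal negative charge. The other is a terminal alkyne, with the triple bond C5-C6 and a hydrogen on C5. On the right-hand side of each member stands one neutral molecule with a five-membered ring that contains two adjacent nitrogen atoms. Two bonds form in both members: C3-C5 and N9-C6. The formal charges on N4 and N9 are gone. C3-N4 drops to a single bond. C5-C6 drops to a double bond, which lies in the ring. The one group that is changed is the substituent on C6: in the 2-thienyl member a thienyl ring, joined through the ring carbon next to sulfur, and in the methoxymethyl member a methoxymethyl group, joined through its methylene carbon. On the left-hand side this group sits directly on C6, an alkyne carbon whose bonds change. On the right-hand side it sits on C6 again, now a ring atom bonded to N9 and C5.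

Reactants and products keep their gas-phase structures, and the solvent model is applied to these in a single-point calculation; what is compared throughout is the electronic reaction energy at B3LYP-D3(BJ)/def2-SVP; both reaction energies are defined alike: the difference between the separate, relaxed molecules of the two sides, with the left-hand side subtracted; lower means more negative or less positive, and a lower member is named only where the two differ by more than 1.0 kcal/mol.

The 2-thienyl member's reaction energy in the gas phase amounts to -65.3 kcal/mol, the methoxymethyl member's to -70.1 kcal/mol: a difference of 4.8 kcal/mol, and the methoxymethyl member lies lower.

Taken in a conductor-like polarizable continuum model of acetonitrile, the reaction energy is -59.8 kcal/mol in the 2-thienyl member's case and -63.1 kcal/mol in the methoxymethyl member's: a difference of 3.3 kcal/mol, and the methoxymethyl member lies lower.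

The difference, the methoxymethyl member's reaction energy less the 2-thienyl member's, is what a formal exchange would cost or give: the methoxymethyl member's reaction forwards together with the 2-thienyl member's backwards.

As the medium changes, the 2-thienyl member's reaction energy shifts by +5.5 kcal/mol, the methoxymethyl member's by +7.0 kcal/mol; with its sign, the difference is -4.8 kcal/mol before and -3.3 kcal/mol after the change, 1.5 kcal/mol apart.

In this class, where 263 pairs of 257 reactions are counted, this change of medium shifts a reaction energy by 5.7 kcal/mol and the difference within a pair by 0.6 kcal/mol, median sizes; in eight pairs out of ten the difference changes by at most 1.3 kcal/mol; a lower member is named in the gas phase in 197 pairs; in the conductor-like model of acetonitrile that member stays lower in 179, gives way in none, and the call is too close in 18; the pairs counted for the class include this pair.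

Given a further pair from this class, take the difference as it stands in the gas phase and use that value in the conductor-like model of acetonitrile: eight pairs out of ten stay within 1.3 kcal/mol; the lower member stays the lower in 179 of 197 pairs that can be ranked; for a single reaction energy the median shift is 5.7 kcal/mol: at least twice a difference's 0.6 kcal/mol; the accuracy of the continuum model is not what these counts test.

This pair: a change of 1.5 kcal/mol in the difference, outside the 1.3 kcal/mol that covers eight pairs in ten; the methoxymethyl member stays the lower member, in the gas phase and in the conductor-like model of acetonitrile.

How often such an estimate holds was counted on some computed cases of the class; for further cases it may hold less often.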